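`COC[N:3]=[N+:8]=[N-:2].C[C:9](C(=O)C(F)(F)F)=[CH2:5]>>COC[N:3]1[N:8]=[N:2][CH2:5][C@@:9]1(C)C(=O)C(F)(F)F`

`C=CC[N:3]=[N+:8]=[N-:2].C[C:9](C(=O)C(F)(F)F)=[CH2:5]>>C=CC[N:3]1[N:8]=[N:2][CH2:5][C@:9]1(C)C(=O)C(F)(F)F`

Each of the two reactions drawn here, read from left to right, is a 1,3-dipolar cycloaddition of an azide to an alkene.

What stays the same in both, the methoxymethyl member and the allyl member: the alkene partner and the chain of three azide nitrogens. The alkene's double bond joins C9 and C5. C5 is a bare methylene end. C9 carries a methyl group and a ketone carbonyl, and the carbonyl carbon in turn carries a trifluoromethyl group. The azide chain runs N3, N8, N2, drawn with a formal plus charge on N8 and a formal minus charge on N2. Two bonds form, N3-C9 and N2-C5, in the same step for both members, and no bond breaks. C9-C5 drops to a single bond, and N3-N8 drops to a single bond.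

The one change is the group on N3, so it stands directly on an atom that gains a bond. In the methoxymethyl member, that group is a methylene joined to an ether oxygen with a methyl on it. In the allyl member, it is a methylene joined to a vinyl unit, whose carbon-carbon double bond stays as drawn in the product. Each product is a five-membered ring of N3, N8, N2, C5 and C9, with a double bond between N8 and N2 and no formal charges. The varied group stays on N3, and C9 is a ring carbon holding the methyl group and the trifluoromethyl ketone.

The zero of both barriers is the separated molecules; two barriers that lie 1.0 kcal/mol or less apart count as too close to call; the energies in both media rest on the geometries optimised in the gas phase; the barriers are told in electronic energy, all of them at B3LYP-D3(BJ)/def2-SVP.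

In the gas phase one finds a barrier of 9.9 kcal/mol for the methoxymethyl member and of 8.7 kcal/mol for the allyl member; the allyl member's is the lower by 1.2 kcal/mol.

The methoxymethyl member comes to a barrier of 10.7 kcal/mol in a conductor-like polarizable continuum model of toluene, the allyl member to one of 9.8 kcal/mol; the gap, 0.9 kcal/mol, is too close to call.

Between the gas phase and the conductor-like model of toluene the two barriers move by +0.8 kcal/mol (the methoxymethyl member) and +1.1 kcal/mol (the allyl member); the gap, the allyl member's barrier less the methoxymethyl member's, goes from -1.2 kcal/mol to -0.9 kcal/mol: a move of 0.3 kcal/mol.

Over 490 counted pairs, made of 505 reactions of this class, 0.8 kcal/mol is the median size of a barrier's move and 0.3 kcal/mol that of a gap's; eight of ten gaps move by 0.6 kcal/mol or less; of the 278 pairs whose gap is called in the gas phase, the order is kept in the conductor-like model of toluene by 253, turned round by none and too close to call for 25; the count holds this pair too.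

When a further pair of the class is taken up, the gap in the conductor-like model of toluene is estimated as the gap in the gas phase, plus or minus 0.6 kcal/mol in eight cases of ten; a barrier by itself moves by 0.8 kcal/mol in the median, at least twice as far as a gap (0.3 kcal/mol); these numbers are on the change of medium alone, not on how true the continuum model is.

This pair's gap moves by 0.3 kcal/mol, within the 0.6 kcal/mol that eight of ten keep; and the order that is called in the gas phase cannot be called in the conductor-like model of toluene.

How often such an estimate holds was counted on some computed cases of the class; for further cases it may hold less often.

On the same geometries the more reliable ωB97M-V/def2-TZVP gives gas-phase barriers of 17.5 kcal/mol for the methoxymethyl member and 16.7 kcal/mol for the allyl member.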